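Take the forecaster's seat first. It could see the two structures, the bonds that change, the level and the medium, and it could see no number from the calculation. You get the same view: `C1CC1[N+:7](=[CH2:6])[O-:5].C[C:3]#[C:9]c1ccc(Cl)cc1>>C[C:3]1=[C:9](c2ccc(Cl)cc2)[O:5][N:7](C2CC2)[CH2:6]1`.

The step drawn here, read from left to right, is a 1,3-dipolar cycloaddition of a nitrone to an alkyne.

Partner A is `[CH2:6]=[N+:7]([O-:5])C1CC1`, which bears O5, C6 and N7, and partner B is `C[C:3]#[C:9]c1ccc(Cl)cc1`, which bears C3 and C9. Look at partner A. N7 carries a three-membered carbon ring, a double bond to the methylene carbon C6 and the negatively charged oxygen O5. In partner B, a triple bond joins C3, which carries a methyl group, to C9, which carries the chloroaryl ring. Which bonds must form? C6-C3 forms at the methylene end, and O5-C9 forms at the aryl-bearing carbon. C6, C3, C9, O5 and N7 then make up a five-membered ring in the product, where C3-C9 is drawn as a double bond and C6-N7 as a single bond.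

What height of barrier would you guess from that view alone? The forecaster reasoned that the chloroaryl group would lower the alkyne orbitals somewhat. The forecaster judged this an ordinary case with no strong electron-withdrawing substituent on the alkyne. It argued that lost entropy should add to the free-energy barrier, even from the preformed complex. It concluded that the step would need noticeable thermal activation.

And the transition state, what should that look like? The forecaster reasoned that the aryl group would delay bonding at C9. It expected O5-C9 to stay a little longer than C6-C3 at the transition state. It pictured the alkyne as modestly bent and the nitrone as keeping its conjugation. It concluded that the transition state would be central.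

Now open the calculation and go to the saddle point. How long is the carbon-carbon bond there? The optimised structure has C6-C3 measuring 2.09 Å at the transition state. The forecast of 2.20 Å for C6-C3 proved 0.11 Å too long, which counts as a hit. And the carbon-oxygen bond? The same structure has O5-C9 measuring 2.27 Å. The forecast of 2.30 Å for O5-C9 proved 0.03 Å too long, which counts as a hit. Set those beside the finished ring, which has C6-C3 measuring 1.51 Å at the product end of the path and O5-C9 measuring 1.38 Å.

One convention comes next: bond orders are Wiberg bond orders in the IAO basis and charges are IAO charges, at B3LYP-D3(BJ)/def2-SVP. How far have the bonds come, then? The saddle point carries a bond order of 0.40 for C6-C3 at the transition state and a bond order of 0.24 for O5-C9. Beside those it has a bond order of 1.35 for C6-N7, a bond order of 2.36 for C3-C9 and a bond order of 1.25 for N7-O5. C6-C3 stands at 40% of its change in bond order, and O5-C9 stands at 24% of its change in bond order. On average the two forming bonds stand at 32% of their change in bond order. The blind forecast that the transition state would be central does not hold: the transition state is early. At the transition state, C6-C3 is further along than O5-C9, and along the path C6-C3 changes before O5-C9. Along the path the bonds change in one stage.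

What about charge crossing between the partners? Partner A has given up 0.03 e of charge at the transition state, and partner B has taken up 0.03 e of charge at the transition state.

That leaves the energies, and you need their convention: unless something else is named, barriers are counted from the complex of the two partners and given in free energy (low modes after Grimme, 1 M), in the gas phase, at ωB97M-V/def2-TZVP//B3LYP-D3(BJ)/def2-SVP. Begin with the two ends of the path, where the calculation has a reaction energy that comes to -34.9 kcal/mol between the minima at the two ends of the path, in free energy (low modes after Grimme, 1 M) at ωB97M-V/def2-TZVP//B3LYP-D3(BJ)/def2-SVP in the gas phase. And how high is the climb between them? On the geometries optimised at B3LYP-D3(BJ)/def2-SVP, the saddle point's and those of the minima on both sides, the barrier in free energy (low modes after Grimme, 1 M) above the complex of the two partners in the gas phase comes to 19.3 kcal/mol at B3LYP-D3(BJ)/def2-SVP, 17.6 kcal/mol at PBE0-D3(BJ)/def2-SVP, 23.6 kcal/mol at ωB97X-D/6-311+G(d,p), 24.3 kcal/mol at ωB97X-D/def2-TZVP and 22.5 kcal/mol at ωB97M-V/def2-TZVP. The blind forecast of 25.0 kcal/mol for the barrier in free energy (low modes after Grimme, 1 M) above the complex of the two partners at ωB97M-V/def2-TZVP//B3LYP-D3(BJ)/def2-SVP in the gas phase proved 2.5 kcal/mol too high.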